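`C[C:2](=[CH2:7])[CH2:4][S@@:9](C)=[N:3]C(=O)C1OCCO1`

When you quote the barrier of this step, which number do you actually mean?

Begin with two bonds, C7-N3 and C4-S9, and read them off the labelled reaction: `C[C:2](=[CH2:7])[CH2:4][S@@:9](C)=[N:3]C(=O)C1OCCO1>>C[C:2]([CH2:7][N:3](C(=O)C1OCCO1)[S:9]C)=[CH2:4]`. On the left, S9 carries a methyl group and the allylic carbon C4, and it is double-bonded to N3, which bears the acyl group with its five-membered ring holding two oxygen atoms. C2 carries a methyl group and is double-bonded to C7. On the right, N3 is bonded to C7, S9 and the acyl carbon. So C7-N3 forms and C4-S9 breaks. C2-C4 rises to a double bond, and C7-C2 and N3-S9 drop to single bonds. The step drawn here, read from left to right, is a [2,3] rearrangement of an allyl sulfilimine to an N-allyl sulfenamide.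

Now your question splits into smaller ones. How high is the saddle point? From which starting point is it counted? How does the answer depend on the level of theory, and on the medium? One convention comes before any energy: what follows is electronic energy at ωB97M-V/def2-TZVP on geometries from B3LYP-D3(BJ)/def2-SVP in the gas phase, with each barrier counted from the reactant at its lowest located minimum, wherever nothing else is named. The saddle point then comes with a 25.0 kcal/mol barrier in electronic energy above the reactant at its lowest located minimum at ωB97M-V/def2-TZVP//B3LYP-D3(BJ)/def2-SVP in the gas phase.

The path itself begins at a minimum, the one at its reactant end, and that is a starting point of its own. Counted from it, the saddle point carries a 23.9 kcal/mol barrier in electronic energy above the minimum at the reactant end of the path at ωB97M-V/def2-TZVP//B3LYP-D3(BJ)/def2-SVP in the gas phase.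

Next, keep the structures and change the method. One set of structures, the saddle point and the minima on both sides as optimised at B3LYP-D3(BJ)/def2-SVP, gives a barrier in electronic energy above the reactant at its lowest located minimum in the gas phase of 12.3 kcal/mol at B3LYP-D3(BJ)/def2-SVP, 18.7 kcal/mol at M06-2X/6-31G(d), 21.6 kcal/mol at ωB97X-D/6-311+G(d,p), 19.3 kcal/mol at ωB97X-D/def2-SVP and 25.0 kcal/mol at ωB97M-V/def2-TZVP. Three of these levels can also be set against the geometry's own level. Start with the first comparison: from B3LYP-D3(BJ)/def2-SVP to M06-2X/6-31G(d)//B3LYP-D3(BJ)/def2-SVP the barrier, counted from the reactant at its lowest located minimum, rises by 6.4 kcal/mol; both barriers are in electronic energy in the gas phase. For the second, from B3LYP-D3(BJ)/def2-SVP to ωB97X-D/6-311+G(d,p)//B3LYP-D3(BJ)/def2-SVP the barrier, counted from the reactant at its lowest located minimum, rises by 9.3 kcal/mol; both barriers are in electronic energy in the gas phase. And for the third, from B3LYP-D3(BJ)/def2-SVP to ωB97X-D/def2-SVP//B3LYP-D3(BJ)/def2-SVP the barrier, counted from the reactant at its lowest located minimum, rises by 7.0 kcal/mol; both barriers are in electronic energy in the gas phase.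

The medium is the last thing to vary, and the calculation treats it with two continuum models for each of two solvents. For one solvent, going from the gas phase to a conductor-like polarizable continuum model of acetonitrile at B3LYP-D3(BJ)/def2-SVP, in electronic energy, raises the barrier, counted from the reactant at its lowest located minimum, by 3.1 kcal/mol, and going from the gas phase to the SMD (solvation model based on density) continuum model of acetonitrile at B3LYP-D3(BJ)/def2-SVP, in electronic energy, raises the barrier, counted from the reactant at its lowest located minimum, by 2.5 kcal/mol. For the other, going from the gas phase to a conductor-like polarizable continuum model of toluene at B3LYP-D3(BJ)/def2-SVP, in electronic energy, raises the barrier, counted from the reactant at its lowest located minimum, by 1.8 kcal/mol, and going from the gas phase to the SMD (solvation model based on density) continuum model of toluene at B3LYP-D3(BJ)/def2-SVP, in electronic energy, raises the barrier, counted from the reactant at its lowest located minimum, by 1.2 kcal/mol.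

Where does the step lead? The step has a -15.9 kcal/mol reaction energy in electronic energy between the minima at the two ends of the path at ωB97M-V/def2-TZVP//B3LYP-D3(BJ)/def2-SVP in the gas phase. The path ends with a -23.4 kcal/mol reaction energy in electronic energy between the minima at the two ends of the path at B3LYP-D3(BJ)/def2-SVP in the gas phase.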